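Take the groups at the reacting atoms as you see them in the drawing, left side and right side: `C[S@@:1]([CH2:2][CH3:6])=[N:3]S(=O)(=O)c1cccc(Cl)c1>>[CH2:6]=[CH2:2].C[S:1][NH:3]S(=O)(=O)c1cccc(Cl)c1`. As drawn, from left to right, this step is a syn elimination of a sulfilimine over five centres, the nitrogen taking the beta hydrogen, giving an alkene and a sulfenamide. What sits on sulfur? In the reactant, S1 has three partners: a methyl group, an ethyl group attached through C2, and N3, joined by a drawn double bond. The drawing also specifies the configuration at S1. And what sits on the nitrogen? N3 bears a sulfonyl group, and the sulfur of that group is joined to a benzene ring with a chlorine in the meta position. Now look along the ethyl group. You have C2, the methylene carbon bonded to S1, and C6, the methyl end, with H6 as one of its three hydrogens. Which bonds must change? H6 passes from C6 to N3: H6-C6 breaks and H6-N3 forms. C2-S1 breaks in the same step. C6-C2 rises to a double bond, and these two carbons make up the ethene on the right. What does the sulfur-nitrogen bond look like there? You see it drawn as a single bond, with S1 holding the methyl group and N3 holding the former H6 and the sulfonyl group. Each barrier stands above the reactant at its lowest located minimum; every structure stays as optimised in the gas phase; a solvent model changes the energy alone; every barrier here is an electronic energy at B3LYP-D3(BJ)/def2-SVP. This step's barrier stands at 23.0 kcal/mol in the gas phase and at 27.6 kcal/mol in a conductor-like polarizable continuum model of acetonitrile; that makes a shift of +4.6 kcal/mol. Across the 75 steps counted in this class, the same change of medium shifts the barrier by +3.2 kcal/mol in the median, and by +1.2 kcal/mol to +4.6 kcal/mol in eight of ten; this step, itself counted, lies at the upper edge of that span. If a further step of this class is in question, add 3.2 kcal/mol to the value in the gas phase, and the result estimates that step's barrier in the conductor-like model of acetonitrile; the margin that goes with the estimate is 2.0 kcal/mol (so far does the span reach from its median); the margin takes up the spread of the shift: how near a continuum model comes to a real solvent is another matter; the margin of this class is larger than half of its median shift (2.0 kcal/mol against 3.2 kcal/mol): in eight of ten counted steps the barrier shifts the same way, by +1.2 kcal/mol at one end and +4.6 kcal/mol at the other. For the step at hand, 23.0 kcal/mol plus 3.2 kcal/mol gives 26.2 kcal/mol; the calculation in the conductor-like model of acetonitrile gives 27.6 kcal/mol, a distance of 1.4 kcal/mol, inside the margin; with nothing added the gap would be 4.6 kcal/mol. With the geometries unchanged, a better level, ωB97M-V/def2-TZVP, gives this step a gas-phase barrier of 34.6 kcal/mol.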